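`C=[C:5](C)[CH:3](C)[C:9](O)(O)[NH2:6]`

C9 carries two hydroxyl groups and an amino group, and next to it C3 carries a methyl group and a hydrogen: `C=[C:5](C)[CH:3](C)[C:9](O)(O)[NH2:6]>>C[CH:3]=[C:9](O)O.C=[C:5](C)[NH2:6]`. Sorted by what happens to the bonds, this step stands with steps that start from one molecule, from two public data sets, recomputed at one level, in which likewise a carbon-nitrogen bond forms, a carbon-carbon bond breaks, a carbon-nitrogen bond breaks and a carbon-carbon single bond becomes a double bond. For the class it counts which bonds change and which of them share an atom, nothing else in the molecule; no member has more than 10 non-hydrogen atoms. The reactant is a single open-chain molecule. Its backbone of four carbons runs from a methylene end through C5 and C3 to C9. C5 is an alkene carbon: it bears a methyl group, it is double-bonded to the methylene end, and its third bond goes to C3. N6 is the nitrogen of the amino group on C9, and it bears two hydrogens. Two bonds break in this step: C3-C5 is lost, which cuts the backbone, and C9-N6 is lost, which parts the nitrogen from C9. One new bond forms, C5-N6, and C9-C3 rises to a double bond. At the saddle point the reacting atoms C3, C5, N6 and C9 form a ring of four atoms. One molecule gives two. The first product is an enamine, in which C5 now bears the amino group. The second is an alkene whose new double bond joins C3 to C9, and C9 now bears the two hydroxyl groups at one end of that double bond. Both barriers count from the minimum at the reactant end of the path, at B3LYP-D3(BJ)/def2-SVP in the gas phase, with geometries and harmonic frequencies of that level; in this class one molecule passes through the saddle point. To the electronic barrier is added the change in zero-point energy, the energy that a molecule's vibrations keep even at absolute zero. The electronic barrier of this step, 76.3 kcal/mol, becomes 73.1 kcal/mol with zero-point energy: the correction amounts to -3.2 kcal/mol. 387 of this class's steps give a median correction of -2.6 kcal/mol; their middle four fifths span -3.4 kcal/mol to -1.6 kcal/mol; the step told here lies inside that range. To estimate a further step of this class, take 2.6 kcal/mol off its electronic barrier and expect to be within 1.0 kcal/mol, as for at least four in five counted steps. Applied here the rule yields 73.7 kcal/mol, the calculation 73.1 kcal/mol; that leaves 0.6 kcal/mol, which is inside the margin.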